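`O=[C:8]([N:7]=[N+:4]=[N-:3])[CH2:6]COc1ccccc1>>[N:3]#[N:4].O=[C:8]=[N:7][CH2:6]COc1ccccc1`

`O=[C:8]([N:7]=[N+:4]=[N-:3])[CH2:6]CC(F)F>>[N:3]#[N:4].O=[C:8]=[N:7][CH2:6]CC(F)F`

One class holds both reactions shown: taken from left to right as drawn, either one is a Curtius rearrangement.

The two structures differ in a single group: the phenoxy member carries a phenoxy group where the difluoromethyl member carries a difluoromethyl group. The left-hand side of each reaction holds one molecule, an acyl azide, in which the carbonyl carbon C8 bears the chain atom C6 and the azide nitrogen N7, and N7 continues through N4 to the terminal N3. The right-hand side holds two molecules: dinitrogen, made up of N3 and N4, and an isocyanate with the atom sequence C6, N7, C8, oxygen. In both members the right-hand side has a new bond C6-N7, absent from the left-hand side, and C6-C8 and N7-N4 are gone. C8-N7 rises to a double bond, and N4-N3 rises to a triple bond. The changed group stands not on an atom whose bonds change but on a carbon next to one. On each side of each reaction, one methylene carbon lies between C6 and the group, and that carbon is bonded to the ether oxygen in the phenoxy member and to the group's own carbon in the difluoromethyl member.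

Lower means more negative or less positive, and a lower member is named only where the two differ by more than 1.0 kcal/mol; neither the level nor the medium changes: each number is a reaction energy at B3LYP-D3(BJ)/def2-SVP in the gas phase; right-hand side less left-hand side, taken between the separate, relaxed molecules of the two sides: that is either member's reaction energy; neither kind of energy has structures of its own: structures and harmonic frequencies are those of B3LYP-D3(BJ)/def2-SVP; free energy is meant at 298.15 K, with each molecule as an ideal gas at 1 atm; two product molecules have more free motion than the one reactant had, and only the free energy counts that gain of entropy. Taken in electronic energy, the reaction energy is -45.3 kcal/mol in the phenoxy member's case and -42.1 kcal/mol in the difluoromethyl member's; the two differ by 3.2 kcal/mol, with the phenoxy member the lower. The phenoxy member's reaction energy in free energy amounts to -57.3 kcal/mol, the difluoromethyl member's to -54.8 kcal/mol; the two differ by 2.5 kcal/mol, with the phenoxy member the lower. Subtracting the phenoxy member's reaction energy from the difluoromethyl member's gives the energy of a formal exchange: the difluoromethyl member's reaction forwards, the phenoxy member's backwards. The phenoxy member's reaction energy shifts by -12.0 kcal/mol between electronic energy and free energy; the difluoromethyl member's shifts by -12.7 kcal/mol; the difference reads +3.2 kcal/mol in electronic energy and +2.5 kcal/mol in free energy and so changes by 0.7 kcal/mol. The count for this class covers 297 pairs built from 203 reactions: 0.4 kcal/mol is the median size of a difference's change, 12.7 kcal/mol that of a reaction energy's shift; in eight pairs out of ten the change is 0.8 kcal/mol or less; a lower member can be named in electronic energy in 148 pairs: in free energy the same member is lower in 126, the other in none, and the call is too close in 22; this pair was itself counted. If the pair is a new one of this class, carry the difference in electronic energy over unchanged; eight times out of ten the difference in free energy lies within 0.8 kcal/mol of that; the ranking is kept in 126 of 148 ranked pairs; the 0.4 kcal/mol of a difference compares with 12.7 kcal/mol for a reaction energy on its own: at least double; the accuracy of the harmonic treatment is not what these counts test. This pair's own difference changes by 0.7 kcal/mol between the two settings, within the rule's 0.8 kcal/mol; and the phenoxy member keeps the lower reaction energy from electronic energy to free energy.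

How often such an estimate holds was counted on some computed cases of the class; for further cases it may hold less often.

B3LYP-D3(BJ)/def2-SVP puts the electronic reaction energies too high: on the same geometries ωB97M-V/def2-TZVP gives -54.4 kcal/mol for the phenoxy member and -51.2 kcal/mol for the difluoromethyl member.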